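Bonds to make and break in `[CH-:8]=[NH2+:1].C=C=C(C)[CH3:7]>>C=C=C(C)[CH2:7][CH2:8][NH2:1]`: C8-H7, C7-C8, C7-H7 and C8-N1. What changes in this step is this: a carbon-carbon bond forms, a carbon-hydrogen bond forms, a carbon-hydrogen bond breaks and a carbon-nitrogen double bond becomes a single bond; the class of this step holds steps that start from two molecules, taken from a public data set and computed anew, that share one pattern of such changes with it. Of a structure only the changing bonds, and which of them have an atom in common, decide on membership; 10 non-hydrogen atoms is the largest member's size.

Two molecules enter the step. The first has only two non-hydrogen atoms: C8 carries one hydrogen and a formal negative charge, N1 carries two hydrogens and a formal positive charge, and a double bond joins them. The second is an allene with five carbons: a terminal methylene, the central allene carbon, and a third allene carbon that bears two methyl groups. C7 is one of those methyl carbons, and H7 is one of its three hydrogens. C7-H7 breaks, and H7 ends up on C8, where C8-H7 forms. C7-C8 is the new carbon-carbon bond, joining the methyl carbon to the carbon of the first molecule. C8 is the atom at which both new bonds meet, and C8-N1 drops to a single bond. At the saddle point C7, C8 and H7 make up a three-membered ring of reacting atoms, with N1 outside it. The product is a primary amine with a new two-carbon link on the allene: C7 now bears two hydrogens and C8; C8 bears two hydrogens, C7 and N1; N1 bears two hydrogens and no formal charge.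

B3LYP-D3(BJ)/def2-SVP for energies, geometries and harmonic frequencies alike, ideal gases at 298.15 K and 1 atm each; in this class two molecules meet at the saddle point, and barriers count from the separated molecules. Three terms lead from the electronic barrier to the free energy of activation: zero-point energy, thermal enthalpy, and minus the temperature times the entropy, each as a change. This step's barrier: 10.3 kcal/mol in electronic energy, 19.9 kcal/mol in free energy; the correction is +9.6 kcal/mol. Taken alone the entropy term amounts to +10.9 kcal/mol; joining two freely moving molecules into one unit at the saddle point trades translation and rotation for vibration. Counted over 38 of the class's steps, the correction has a median of +9.3 kcal/mol; the middle four fifths reach from +7.8 kcal/mol to +10.6 kcal/mol; the step told here lies inside that range. To estimate a further step of this class, add 9.3 kcal/mol to its electronic barrier and expect to be within 1.5 kcal/mol, as for at least four in five counted steps. On this step the rule predicts 19.6 kcal/mol, the calculation finds 19.9 kcal/mol, 0.3 kcal/mol away, inside the margin. On the same geometries the more reliable ωB97M-V/def2-TZVP gives this step an electronic barrier of 21.2 kcal/mol.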